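A: `C[N:12]1C[C:4](O)=[C:10](O)[C:7]1=[O:6]` opens the first reaction, and `C/C(=N\O)[C@@H:2]1[O:8][CH2:11]1` opens the second reaction. Let us read both drawings ahead of any energy.
B: Begin with the first reaction. What is the molecule?
A: A five-membered ring holding one nitrogen. N12 bears a methyl group. It is joined on one side to a methylene group and on the other to the carbonyl carbon C7, whose oxygen is O6. It is an amide closed into a ring, a lactam. C4 and C10 share a double bond, and each bears a hydroxyl group. C4 is the neighbour of the methylene group, and C10 is the neighbour of C7.
B: Where does it go?
A: To `C[N:12]1C[C@@:4]1(O)[C:10](O)=[C:7]=[O:6]`. N12-C7 breaks, and the amide is gone. N12-C4 forms. The nitrogen, the methylene carbon and one hydroxyl-bearing carbon now make a three-membered ring, an aziridine. C10-C4 drops to a single bond. C7-C10 rises to a double bond. O6 is drawn double to C7 on both sides of the arrow, and the chain C10, C7, O6 is now a ketene. C10 keeps its hydroxyl group.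
B: What is new at C4?
A: C4 is drawn as a stereocentre in the product. Its four neighbours are N12, the methylene carbon, its hydroxyl oxygen and C10.
B: Now the second reaction. What do we start from?
A: An epoxide, a three-membered ring of two carbons and one oxygen. C2 bears H2 and a side chain. C11 is a methylene group, and O8 bridges the two carbons. The side chain is an oxime: a carbon with a methyl group, double-bonded to a nitrogen that bears a hydroxyl group.
B: And the whole change?
A: It is `C/C(=N\O)[C@@H:2]1[O:8][CH2:11]1>>C/C(=N\O)[C-:2]=[O+:8][CH3:11]`. C2-C11 breaks, and the ring is open. C2-H2 breaks and C11-H2 forms, which moves the hydrogen from one ring carbon to the other. C11 ends as a methyl group on O8. C2-O8 rises to a double bond. The drawing puts a negative formal charge on C2 and a positive one on O8. The oxime group is carried through with its methyl and hydroxyl groups.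
B: One bond formed and two broken there, against one and one in the lactam?
A: Yes, that is the count as drawn.
B: Where are the two alike, read off the drawings alone?
A: Both turn on a three-membered ring with one heteroatom. The first reaction builds one around nitrogen, and the second reaction opens one around oxygen. Each breaks a bond of the ring it starts with. Each ends with a carbon that has two neighbours only, one of them an oxygen drawn double to it.
B: And where do they part?
A: The product of the first reaction is drawn without formal charges, that of the second reaction with a pair of them. The first product keeps a ring, and the second product is an open chain. The hydroxyl groups of the first reaction sit on carbon, and the one of the second reaction sits on nitrogen. There is much else besides.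
B: Which of the usual counts separates them?
A: In the second reaction a hydrogen is among the atoms whose bonds form or break, in the first reaction none is; both start from one molecule and end as one.
B: How high is each barrier, and in which kind of energy?
A: The level is ωB97M-V/def2-TZVP on geometries from B3LYP-D3(BJ)/def2-SVP in the gas phase throughout; each barrier is counted from the minimum at the reactant end of the path. The frequencies at B3LYP-D3(BJ)/def2-SVP give the zero-point and thermal terms; the temperature is 298.15 K.
A: For the first reaction, in kcal/mol: 79.8 in electronic energy, 77.5 with zero-point energy, 77.5 as an enthalpy, 77.7 as a free energy (harmonic, 1 atm), 77.6 as a free energy (low modes after Grimme, 1 M).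
A: For the second reaction, in kcal/mol: 78.2 in electronic energy, 74.5 with zero-point energy, 74.5 as an enthalpy, 74.4 as a free energy (harmonic, 1 atm), 74.4 as a free energy (low modes after Grimme, 1 M).
B: What does zero-point energy do to each?
A: In the calculation, zero-point energy shifts the second reaction's barrier by -3.7 kcal/mol and the first reaction's by -2.3 kcal/mol; 1.4 kcal/mol lies between the two steps, and the lower one is the second reaction's.
B: And the step from enthalpy to free energy?
A: There from enthalpy to free energy (harmonic, 1 atm) the first reaction's barrier shifts by +0.2 kcal/mol and the second's by -0.1 kcal/mol: the two steps are about the same.
B: What of the change of standard state?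
A: A move of the standard state from 1 atm to 1 M changes neither free-energy barrier: one species goes in and one saddle point comes out in each reaction.
B: How do the two zero-point steps sit among other computed reactions of their own kinds?
A: -2.3 kcal/mol is the first reaction's zero-point step; the 4,051 computed reactions from one molecule with no hydrogen among the atoms whose bonds form or break have a median of -1.8 kcal/mol, with the first tenth at -3.3 kcal/mol and the last at -0.8 kcal/mol: it lies between the two tenths. -3.7 kcal/mol is the second reaction's zero-point step; the 2,900 computed reactions from one molecule with a hydrogen among the atoms whose bonds form or break have a median of -3.7 kcal/mol, with the first tenth at -5.5 kcal/mol and the last at -2.6 kcal/mol: it lies between the two tenths.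
B: How do the two barriers stand to each other at the two ends of the ladder?
A: Side by side, in electronic energy the first reaction's barrier is the higher by 1.6 kcal/mol, in free energy (low modes after Grimme, 1 M) by 3.2 kcal/mol: the gap has grown by 1.6 kcal/mol.
B: How common is that among such pairs?
A: As in 81 of 100 pairs of this kind, the reaction with a hydrogen among the atoms whose bonds form or break has the lower zero-point step.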